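`C[C:9](=[O:6])[C@H:7](c1cccnc1)[SiH:3](C)C>>C/[C:9]([O:6][SiH:3](C)C)=[CH:7]/c1cccnc1`

`CCC[C@H:7]([C:9](C)=[O:6])[SiH:3](C)C>>CCC/[CH:7]=[C:9](/C)[O:6][SiH:3](C)C`

The two reactions drawn here belong to one class: read from left to right, each is a 1,3-shift of a silyl group from carbon to oxygen.

The single change between the two structures is the group on C7. The 3-pyridyl member carries a pyridine ring there, with one ring carbon between the point of attachment and the ring nitrogen. The propyl member carries an unbranched chain of three carbons. The rest of the two molecules is identical. Each reactant is a methyl ketone: C9 holds a methyl group, is double-bonded to O6 and has C7 as its other neighbour. C7 holds one hydrogen, the changed group and the silicon atom Si3, which bears two methyl groups and one hydrogen. In both reactions the same bonds change: Si3-O6 forms, Si3-C7 breaks, C9-O6 drops to a single bond and C7-C9 rises to a double bond. The changed group sits directly on C7, an atom of the bond that breaks. None of the group's own bonds form or break. Each product is a silyl enol ether: C7 keeps its hydrogen and the changed group, C9 keeps its methyl group, and O6 now links C9 to Si3, which keeps its two methyl groups and its hydrogen.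

A barrier means, for both members, the height above the reactant at its lowest located minimum; the numbers compared are electronic energies at B3LYP-D3(BJ)/def2-SVP; no structure is optimised anew in the solvent model: the geometries are the gas-phase ones; at 1.0 kcal/mol or less a gap counts as too close to call.

In the gas phase the calculation gives 35.0 kcal/mol for the 3-pyridyl member and 37.0 kcal/mol for the propyl member; the 3-pyridyl member's is the lower by 2.0 kcal/mol.

The barriers in a conductor-like polarizable continuum model of acetonitrile are 35.7 kcal/mol for the 3-pyridyl member and 38.2 kcal/mol for the propyl member, a gap of 2.5 kcal/mol with the 3-pyridyl member as the lower.

Between the gas phase and the conductor-like model of acetonitrile the two barriers move by +0.7 kcal/mol (the 3-pyridyl member) and +1.2 kcal/mol (the propyl member); taken as the propyl member's barrier less the 3-pyridyl member's, the gap is +2.0 kcal/mol in the gas phase and +2.5 kcal/mol in the conductor-like model of acetonitrile, a move of 0.5 kcal/mol.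

With 196 pairs of 185 reactions of this class counted, a gap moves by 0.5 kcal/mol in the median where a barrier moves by 0.8 kcal/mol (sizes alone), and by 0.9 kcal/mol or less in eight pairs of ten; of the 127 pairs whose gap is called in the gas phase, the order in the conductor-like model of acetonitrile is the same in 114, the reverse in none and too close to call in 13; the count takes in this pair too.

As for a further pair of this class, what the gap is in the gas phase serves as the estimate in the conductor-like model of acetonitrile, and eight of ten stay within 0.9 kcal/mol of that; the barriers themselves move somewhat further: 0.8 kcal/mol in the median against 0.5 kcal/mol, less than twice as far; what is counted is what the change of medium does to a pair's gap, not the error of the continuum model.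

Here the gap moves by 0.5 kcal/mol, which is within the allowance of 0.9 kcal/mol; the 3-pyridyl member has the lower barrier in the gas phase and in the conductor-like model of acetonitrile alike: the order holds.

How often such an estimate holds was counted on some computed cases of the class; for further cases it may hold less often.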